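`Fc1cccc([C@@H:4]2[CH:6]=[CH:11][CH2:8][CH:9]=[CH:10]2)c1`

A fluorophenyl group and one hydrogen, H4, stand on C4 of the ring in `Fc1cccc([C@@H:4]2[CH:6]=[CH:11][CH2:8][CH:9]=[CH:10]2)c1>>Fc1cccc(-[c:4]2[cH:6][cH:11][cH:8][cH:9][cH:10]2)c1.[H][H]`, and two hydrogens, one of them H8, stand on C8. As drawn, from left to right, this step is a loss of dihydrogen from a cyclohexa-1,4-diene to an arene. The reactant `Fc1cccc([CH:4]2[CH:6]=[CH:11][CH2:8][CH:9]=[CH:10]2)c1` has a six-membered carbon ring with two saturated carbons, C4 and C8, placed opposite each other, and the two double bonds C6-C11 and C9-C10 link them on either side. Beyond H4 and its ring neighbours C6 and C10, C4 carries the aryl group through a carbon-carbon single bond. The fluorine stands on that aryl ring, meta to this link, and takes part in none of the bonds that change. C8 has the ring neighbours C11 and C9; H8 is the hydrogen that leaves it, and the other hydrogen stays on C8. The four remaining ring carbons, C6, C11, C9 and C10, each carry one hydrogen in the reactant and keep it. The H4-C4 bond breaks, the C8-H8 bond breaks, and the new H4-H8 bond forms. H4 and H8 leave the ring as one molecule, `[H][H]`. Within the ring, C4-C6, C4-C10, C11-C8 and C8-C9 each gain double-bond character, while C6-C11 and C9-C10, double bonds in the reactant, become ring bonds of the arene. The product `Fc1cccc(-[c:4]2[cH:6][cH:11][cH:8][cH:9][cH:10]2)c1` has a new benzene ring in place of the diene ring, with C4 now bearing the fluorophenyl group and no hydrogen, and C8 bearing one hydrogen. Counted from the reactant at its lowest located minimum: electronic energies, gas phase, geometries from B3LYP-D3(BJ)/def2-SVP throughout. 49.1 kcal/mol at M06-2X/def2-TZVP, 48.8 kcal/mol at ωB97M-V/def2-TZVP: this step's barrier moves by -0.3 kcal/mol between the two. Over 73 steps of the class, computed alike, that change has a median of -0.7 kcal/mol; its middle eight tenths run from -0.9 kcal/mol to -0.4 kcal/mol: this step lies over the upper end of that span. For a next step of this class computed alike: add the class's median to the barrier at M06-2X/def2-TZVP and allow for 0.3 kcal/mol: so near the sum came to the barrier at ωB97M-V/def2-TZVP in eight of ten or more of these steps. For this step the sum is 48.4 kcal/mol and the barrier at ωB97M-V/def2-TZVP 48.8 kcal/mol: 0.4 kcal/mol apart, outside the allowance.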